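`CC(=O)[C@@H:2]([O:1][C:5](C)=[O:9])[CH2:7]c1ccccc1>>C[C:5]([OH:9])=[O:1].CC(=O)/[CH:2]=[CH:7]/c1ccccc1`

`CC(=O)[C@@H:2]([O:1][C:5](C)=[O:9])[CH2:7]C(C)C>>C[C:5]([OH:9])=[O:1].CC(=O)/[CH:2]=[CH:7]/C(C)C`

The two reactions shown share their class: either one, taken from left to right as drawn, is an ester pyrolysis (syn elimination of an acid from a carboxylic or carbonic ester).

The two starting esters differ in one group on C7: a phenyl group in the phenyl member, an isopropyl group in the isopropyl member. Each left-hand side is a single molecule, an ester of acetic acid. In it, C2 carries the ester oxygen O1, one hydrogen, an acetyl group and C7, and C7 is a methylene carbon holding H7. O1 is joined to the acid's carbon C5, and C5 is double-bonded to O9. Each right-hand side is two molecules: acetic acid in both members, and an unsaturated ketone that bears the varied group.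

In both reactions H7-O9 forms, H7-C7 breaks and C2-O1 breaks. C7-C2 rises to a double bond, O1-C5 rises to a double bond, and C5-O9 drops to a single bond. The acid on the right has the former H7 on O9, and O1 is its carbonyl oxygen. C2 is no longer a stereocentre.

The varied group sits directly on C7, an atom whose bonds change, on each side of the reaction. On the left, C7 is the methylene carbon next to C2. On the right, C7 is one end of the trans double bond to C2, and the group stands on that end.

One definition serves both members: right-hand side less left-hand side, taken between the separate, relaxed molecules of the two sides; at neither level is a structure relaxed again: reactants and products stand as optimised at B3LYP-D3(BJ)/def2-SVP; gas phase and electronic energy are common to the four reaction energies; two reaction energies within 1.0 kcal/mol of each other are too close to call; otherwise the more negative one is named as the lower.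

At B3LYP-D3(BJ)/def2-SVP, 14.4 kcal/mol is computed as the reaction energy of the phenyl member, 17.2 kcal/mol as that of the isopropyl member: the phenyl member is lower in reaction energy by 2.8 kcal/mol.

Taken at ωB97M-V/def2-TZVP, the reaction energy is 14.3 kcal/mol in the phenyl member's case and 15.1 kcal/mol in the isopropyl member's; with a difference of 0.8 kcal/mol no lower member is named.

The difference, the isopropyl member's reaction energy less the phenyl member's, is itself a reaction energy: that of a formal exchange, the isopropyl member's reaction run forwards and the phenyl member's run backwards.

On going from B3LYP-D3(BJ)/def2-SVP to ωB97M-V/def2-TZVP the reaction energy of the phenyl member shifts by -0.1 kcal/mol, the one of the isopropyl member by -2.1 kcal/mol; the difference was +2.8 kcal/mol and becomes +0.8 kcal/mol: a change of 2.0 kcal/mol.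

For 202 counted pairs from 216 reactions of the class, signs aside, the median is 1.5 kcal/mol for a reaction energy's shift and 0.7 kcal/mol for a difference's change, and 1.9 kcal/mol bounds the change in eight pairs out of ten; a lower member is named at B3LYP-D3(BJ)/def2-SVP in 128 pairs; at ωB97M-V/def2-TZVP that member stays lower in 105, gives way in none, and the call is too close in 23; this pair was itself counted for the class.

If a further pair from the class is to be judged, the difference at B3LYP-D3(BJ)/def2-SVP is kept as the estimate at ωB97M-V/def2-TZVP, with 1.9 kcal/mol either way covering eight cases out of ten; of the 128 ranked pairs the ranking survives in 105; single reaction energies are shifted at least twice as much, 1.5 kcal/mol against 0.7 kcal/mol in the median; whether either level is right in itself, these counts do not say.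

For this pair the rule is off by 2.0 kcal/mol, a miss outside the 1.9 kcal/mol that covers eight pairs in ten; the ranking that can be given at B3LYP-D3(BJ)/def2-SVP, with the phenyl member lower, is too close to call at ωB97M-V/def2-TZVP.

How often such an estimate holds was counted on some computed cases of the class; for further cases it may hold less often.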